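`N#C[C:8]([CH:9]=[CH2:7])=[CH2:6].O=[N+]([O-])[CH:3]=[CH2:5]`

Two bonds have to be made: C7-C3 forms and C6-C5 forms. Nothing breaks outright. I write the whole change down as `N#C[C:8]([CH:9]=[CH2:7])=[CH2:6].O=[N+]([O-])[CH:3]=[CH2:5]>>N#C[C:8]1=[CH:9][CH2:7][C@H:3]([N+](=O)[O-])[CH2:5][CH2:6]1` and read it atom by atom.

The diene is `N#C[C:8]([CH:9]=[CH2:7])=[CH2:6]`. Its carbon chain runs C6, C8, C9, C7, and the cyano group stands on C8. The other molecule is `O=[N+]([O-])[CH:3]=[CH2:5]`, with the nitro group on C3 and a methylene end at C5. C7 goes to C3. C6 goes to C5. That puts the nitro carbon next to C7 in `N#C[C:8]1=[CH:9][CH2:7][C@H:3]([N+](=O)[O-])[CH2:5][CH2:6]1`.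

Now the bonds inside. C7-C9 drops to a single bond. C8-C6 drops to a single bond. C3-C5 drops to a single bond. C9-C8 rises to a double bond. I check the product as drawn, and the only carbon-carbon double bond left is the one between C8 and C9. Good.

At the saddle point the reacting atoms C3, C5, C6, C8, C9 and C7 form a ring of six atoms, and the arrangement is exo.

Now I need energies, and a convention comes with them: what follows is electronic energy at B3LYP-D3(BJ)/def2-SVP in the gas phase wherever nothing else is named, with each barrier counted from the separated molecules. The saddle point and the minima on both sides were optimised there. Every other level is a single point on those structures.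

How high is the climb at the geometry's own level? The calculation finds a barrier of 8.2 kcal/mol in electronic energy above the separated molecules at B3LYP-D3(BJ)/def2-SVP in the gas phase. And what does the step give back? The same calculation has a -52.3 kcal/mol reaction energy in electronic energy between the separate, relaxed molecules of the two sides at B3LYP-D3(BJ)/def2-SVP in the gas phase.

What does the number become with another name on it? I go one name at a time.

I begin with the level whose name lacks the dispersion term. Here the step has a barrier of 16.2 kcal/mol in electronic energy above the separated molecules at B3LYP/def2-SVP//B3LYP-D3(BJ)/def2-SVP in the gas phase. Against the home level, in electronic energy in the gas phase, the change from B3LYP-D3(BJ)/def2-SVP to B3LYP/def2-SVP//B3LYP-D3(BJ)/def2-SVP raises the barrier, counted from the separated molecules, by 8.0 kcal/mol. The two sides are linked by a -45.3 kcal/mol reaction energy in electronic energy between the separate, relaxed molecules of the two sides at B3LYP/def2-SVP//B3LYP-D3(BJ)/def2-SVP in the gas phase.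

Next I keep the home functional and change the basis set in the name. The single points yield a barrier of 11.8 kcal/mol in electronic energy above the separated molecules at B3LYP-D3(BJ)/def2-TZVP//B3LYP-D3(BJ)/def2-SVP in the gas phase. As for the shift, in electronic energy in the gas phase, the change from B3LYP-D3(BJ)/def2-SVP to B3LYP-D3(BJ)/def2-TZVP//B3LYP-D3(BJ)/def2-SVP raises the barrier, counted from the separated molecules, by 3.7 kcal/mol. For the whole step I note a -43.8 kcal/mol reaction energy in electronic energy between the separate, relaxed molecules of the two sides at B3LYP-D3(BJ)/def2-TZVP//B3LYP-D3(BJ)/def2-SVP in the gas phase.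

One name remains, with the home basis set and another functional. The reaction energy comes out as a -62.8 kcal/mol reaction energy in electronic energy between the separate, relaxed molecules of the two sides at PBE0-D3(BJ)/def2-SVP//B3LYP-D3(BJ)/def2-SVP in the gas phase. For the climb I get a barrier of 6.5 kcal/mol in electronic energy above the separated molecules at PBE0-D3(BJ)/def2-SVP//B3LYP-D3(BJ)/def2-SVP in the gas phase. Set beside the home level, in electronic energy in the gas phase, the change from B3LYP-D3(BJ)/def2-SVP to PBE0-D3(BJ)/def2-SVP//B3LYP-D3(BJ)/def2-SVP lowers the barrier, counted from the separated molecules, by 1.7 kcal/mol.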